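The step to follow is `CC[C:5]#[N+:7][O-:4].C[C:9]#[CH:6]>>CC[c:5]1[n:7][o:4][c:9](C)[cH:6]1`. On the left, an ethyl group sits on C5, which is triply bonded to N7, and N7 is singly bonded to O4; N7 carries the formal positive charge and O4 the formal negative charge. In the second molecule a methyl group sits on C9, a hydrogen sits on C6, and C6 and C9 are joined by a triple bond. The step drawn here, read from left to right, is a 1,3-dipolar cycloaddition of a nitrile oxide to an alkyne. Partner A is `CC[C:5]#[N+:7][O-:4]`, which bears O4, C5 and N7, and partner B is `[CH:6]#[C:9]C`, which bears C6 and C9. On the right, C5 bears the ethyl group and C9 the methyl group in a ring of five atoms, in which C6 keeps its hydrogen. Two bonds form, C5-C6 and O4-C9, so the ring closes through both ends of partner A. The ethyl-bearing carbon thus meets the hydrogen-bearing carbon, and the oxygen meets the methyl-bearing carbon. N7-O4, C5-N7 and C6-C9 stay in the ring as links between neighbours. Several things remain open. Do the two new bonds arise in a single passage over one saddle point, or does an intermediate lie between them? How long are they at the transition state, and how far has each come? Where does that point lie between reactants and product? What does it cost to bend each partner into shape, and how high is the barrier?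

The path runs in one stage, over a saddle point with a single imaginary frequency of 452i cm-1. The geometry there has C5-C6 at 2.20 Å and O4-C9 at 2.43 Å at the transition state, against a C5-C6 distance of 1.43 Å at the product end of the path and an O4-C9 distance of 1.35 Å in the ring of the product. By bond order is meant the Wiberg bond order in the IAO basis, by charge the IAO charge, at B3LYP-D3(BJ)/def2-SVP. The transition state has a bond order of 0.27 for C5-C6 at the transition state and a bond order of 0.17 for O4-C9. The drawn triple bonds at that point have a bond order of 2.14 for C5-N7 and a bond order of 2.61 for C6-C9. C5-C6 stands at 22% of its change in bond order, and O4-C9 stands at 15% of its change in bond order. Along the path O4-C9 lags behind C5-C6, with a synchronicity of 0.81 at the transition state. On average the two forming bonds stand at 18% of their change in bond order at the transition state, and the saddle point is early.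

The energies come next. Unless something else is named, barriers are counted from the separated molecules and given in electronic energy, in the gas phase, at ωB97M-V/def2-TZVP//B3LYP-D3(BJ)/def2-SVP. Across the partners, the frontier orbitals are separated by a gap of 7.9 eV from the HOMO of partner B to the LUMO of partner A at B3LYP-D3(BJ)/def2-SVP and a gap of 8.1 eV from the HOMO of partner A to the LUMO of partner B at B3LYP-D3(BJ)/def2-SVP. What does the bending into shape cost? The electronic distortion energy of partner B at B3LYP-D3(BJ)/def2-SVP in the gas phase, 5.6 kcal/mol, is smaller than that of partner A, 16.4 kcal/mol. The 16.4 kcal/mol of electronic energy to distort partner A, the 5.6 kcal/mol of electronic energy to distort partner B and the electronic interaction energy of -11.3 kcal/mol between them add up to the barrier of 10.7 kcal/mol in electronic energy above the separated molecules at B3LYP-D3(BJ)/def2-SVP in the gas phase. How high is the barrier itself? The calculation gives a barrier of 14.8 kcal/mol above the separated molecules, in electronic energy at ωB97M-V/def2-TZVP//B3LYP-D3(BJ)/def2-SVP in the gas phase. Where does the step end? It ends at a -84.7 kcal/mol reaction energy between the separate, relaxed molecules of the two sides, in electronic energy at ωB97M-V/def2-TZVP//B3LYP-D3(BJ)/def2-SVP in the gas phase.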